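`N#C[C:9]([CH:1]=[CH2:4])=[CH2:3].C[C:7](c1ccccc1)=[S:8]`

Which bonds among the labelled atoms C3, C4, C7 and S8 have to be made and broken is read from the reaction as drawn, `N#C[C:9]([CH:1]=[CH2:4])=[CH2:3].C[C:7](c1ccccc1)=[S:8]>>C[C@@:7]1(c2ccccc2)[CH2:4][CH:1]=[C:9](C#N)[CH2:3][S:8]1`. As drawn, from left to right, this step is a hetero-Diels-Alder reaction of a diene with a thiocarbonyl compound. The left side holds two molecules. One is `N#C[C:9]([CH:1]=[CH2:4])=[CH2:3]`, a diene with the carbon chain C4, C1, C9, C3: double bonds join C4 to C1 and C9 to C3, and a single bond joins C1 to C9. C4 and C3 are methylene ends, C1 bears one hydrogen, and C9 bears the cyano group. The other is `C[C:7](c1ccccc1)=[S:8]`, the thiocarbonyl compound, in which S8 is doubly bonded to C7 and C7 bears a methyl group and a phenyl group. The right side holds one molecule, `C[C@@:7]1(c2ccccc2)[CH2:4][CH:1]=[C:9](C#N)[CH2:3][S:8]1`, with a ring of six atoms in the sequence S8, C7, C4, C1, C9, C3. C4-C7 forms between one methylene end of the diene and the thiocarbonyl carbon. C3-S8 forms between the other methylene end and sulfur. No bond breaks outright. C7-S8, C4-C1 and C9-C3 each drop to a single bond. C1-C9 rises to a double bond inside the ring. In the product, C7 carries four different groups, namely the methyl group, the phenyl group, C4 and S8, and the drawing gives this centre one definite configuration. By reaction energy is meant the difference between the separate, relaxed molecules of the two sides; the comparison is of electronic energies in the gas phase; both levels are run on one set of geometries, from B3LYP-D3(BJ)/def2-SVP. From B3LYP-D3(BJ)/def2-SVP to ωB97M-V/def2-TZVP this step's reaction energy goes from -36.6 kcal/mol to -40.1 kcal/mol; that is a shift of -3.5 kcal/mol. Among the 160 steps counted for this class, the median shift is -3.8 kcal/mol and eight of ten fall between -5.9 kcal/mol and -1.6 kcal/mol; this step is among those counted and lies inside that span. On a further step of the class, its reaction energy at B3LYP-D3(BJ)/def2-SVP less 3.8 kcal/mol stands for the one at ωB97M-V/def2-TZVP, with a margin of 2.2 kcal/mol, that span's farthest reach from its median; the margin is on the shift between the two levels alone, not on how accurate either level is; a margin of more than half the median (2.2 kcal/mol on 3.8 kcal/mol) leaves the sign of the shift settled in eight cases of ten and its size open between -5.9 kcal/mol and -1.6 kcal/mol: what carries over is which way, not how far. On this step: -36.6 kcal/mol less 3.8 kcal/mol gives -40.4 kcal/mol; the calculation at ωB97M-V/def2-TZVP has -40.1 kcal/mol, a gap of 0.3 kcal/mol, inside the margin; if the 3.8 kcal/mol is left out, the gap comes to 3.5 kcal/mol.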